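Look at the groups on the reacting atoms in `N#[C:4][CH2:9][NH:2][CH:3]=[O:6]>>N#[C:4][O+:6]=[CH:3][NH:2][CH2-:9]`: a cyano group sits on the methylene carbon C9, and a formyl group sits on the nitrogen N2. A class here gathers steps in which the same bonds change; in this step a carbon-oxygen bond forms and a carbon-carbon bond breaks; its fellow members are steps that start from one molecule, from two public data sets, recomputed here. For the class it counts which bonds change and which of them share an atom, nothing else in the molecule; no member has more than 9 non-hydrogen atoms.

What do you have on the left? One neutral open-chain molecule, a formamide whose nitrogen N2 carries one hydrogen and a cyanomethyl group. Walk along the chain from the cyano end: the cyano nitrogen is triply bonded to C4, C4 is bonded to C9, C9 to N2, and N2 to the formyl carbon C3, which bears one hydrogen and the double-bonded oxygen O6. How far apart are C4 and O6 in this chain? Three atoms lie between them: C9, N2 and C3. Which bonds change as drawn? C9-C4 breaks and O6-C4 forms in the same step, and C4 is the atom that these two bonds share. What is new in the product? O6 now bears the cyano group and a formal positive charge, while C9, now a methylene end on N2, bears a formal negative charge.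

Electronic energies in the gas phase, barriers from the minimum at the reactant end of the path; both levels on geometries from B3LYP-D3(BJ)/def2-SVP. +2.9 kcal/mol: by so much this step's barrier moves from M06-2X/def2-TZVP, 90.0 kcal/mol, to ωB97M-V/def2-TZVP, 92.9 kcal/mol. Its class, 46 steps computed alike, has a median of -0.8 kcal/mol for that change, with eight of ten from -3.0 kcal/mol to +0.3 kcal/mol: this step lies over the upper end of that span. Here the allowance outweighs the class's median move, -0.8 kcal/mol; for a next step of this class computed alike, add the class's median to its barrier at M06-2X/def2-TZVP and allow 2.2 kcal/mol either way for the barrier at ωB97M-V/def2-TZVP: of the steps counted, eight of ten or more bear that out. For this step the sum of 90.0 kcal/mol and the median is 89.2 kcal/mol; the barrier at ωB97M-V/def2-TZVP is 92.9 kcal/mol, 3.7 kcal/mol away, outside the allowance; without the median the distance is 2.9 kcal/mol; for this one step adding the median widens the miss. The 46 steps counted include this step.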